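`CC[C@H:8]([CH2:6]C(F)(F)F)[O:2][C:4](SC)=[S:9]>>CC/[CH:8]=[CH:6]/C(F)(F)F.CS[C:4](=[O:2])[SH:9]`

`CC[C@H:8]([CH2:6]C=O)[O:2][C:4](SC)=[S:9]>>CC/[CH:8]=[CH:6]/C=O.CS[C:4](=[O:2])[SH:9]`

Each of the two reactions drawn here, read from left to right, is a Chugaev elimination.

The single change between the two structures is the group on C6, an atom that loses a bond in the reaction: the trifluoromethyl member carries a trifluoromethyl group there, the formyl member a formyl group. Everything else is drawn alike. In both reactants C8 bears an ethyl group, a hydrogen, C6 and O2, with its configuration fixed as drawn. O2 is joined to C4, which holds S9 by a double bond and also carries a methylthio group. C6 is a methylene carbon, and one of its two hydrogens is H6. In both reactions H6-S9 forms, H6-C6 breaks and C8-O2 breaks. C6-C8 rises to a double bond, O2-C4 rises to a double bond, and C4-S9 drops to a single bond. H6, S9, C4, O2, C8 and C6 make up the ring of six atoms at the transition state. Each reaction gives two products. One is an alkene drawn trans across C6-C8, with the ethyl group on C8 and the member's own group on C6. The other, common to both members, has C4 holding O2 by a double bond, the methylthio group on C4, and the former H6 on S9.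

Both members' barriers are counted from the reactant at its lowest located minimum; gaps of 1.0 kcal/mol or less are left uncalled; the geometries come from B3LYP-D3(BJ)/def2-SVP for both kinds of energy, the harmonic frequencies from the same level; the level and the medium stay the same throughout: B3LYP-D3(BJ)/def2-SVP, in the gas phase; a zero-point-corrected energy holds the electronic energy and the zero-point energy of the harmonic vibrations.

The trifluoromethyl member's barrier stands at 37.4 kcal/mol and the formyl member's at 32.0 kcal/mol in electronic energy, a gap of 5.4 kcal/mol with the formyl member as the lower.

The barriers in the zero-point-corrected energy are 32.3 kcal/mol for the trifluoromethyl member and 27.3 kcal/mol for the formyl member: the formyl member has the lower barrier, by 5.0 kcal/mol.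

From electronic energy to the zero-point-corrected energy the trifluoromethyl member's barrier moves by -5.1 kcal/mol and the formyl member's by -4.7 kcal/mol; with its sign, as the formyl member's barrier less the trifluoromethyl member's, the gap reads -5.4 kcal/mol and then -5.0 kcal/mol: a move of 0.4 kcal/mol.

Among 119 counted pairs that 134 reactions of the class form, the same change of the kind of energy moves a barrier by 4.5 kcal/mol in the median and a pair's gap by 0.3 kcal/mol, sizes without sign; eight of ten gaps move by 0.7 kcal/mol or less; of the 86 pairs with a called gap in electronic energy the order is the same in the zero-point-corrected energy for 79, the other way round for none and too close to call for 7; this pair is one of those counted.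

As for a further pair of this class, carry the gap over from electronic energy to the zero-point-corrected energy unchanged and allow 0.7 kcal/mol, which covers eight cases of ten; a barrier by itself moves by 4.5 kcal/mol in the median, at least twice as far as a gap (0.3 kcal/mol); none of these numbers says how accurate the harmonic treatment is.

With 0.4 kcal/mol, the move of this pair's gap lies within the allowance of 0.7 kcal/mol; the order of the two holds, with the formyl member the lower in electronic energy as in the zero-point-corrected energy.

How often such an estimate holds was counted on some computed cases of the class; for further cases it may hold less often.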